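`O=C(O)[N+:8]([O-:6])=[CH2:2]`

Let us put the bond changes on the board. One bond has to be made: C2-O6 forms. That is the only new bond we need to draw, and no bond is lost outright. The starting structure is `O=C(O)[N+:8]([O-:6])=[CH2:2]`. N8 carries a formal positive charge, O6 a formal negative one, C2 is a methylene end drawn with a double bond to N8, and the carboxylic acid group hangs on N8 as well. The product is `O=C(O)[N:8]1[O:6][CH2:2]1`, and there the formal charges are gone. O6 and C2 are both neighbours of N8, so joining them closes a ring of three atoms: N8, O6 and C2.

What goes along with the new bond? In the drawing, C2-N8 drops to a single bond. The acid group is drawn the same on both sides of the arrow, and we leave it alone.

Now the questions we write beside the structures. How high is the climb to the top of the path? Where on the way from open chain to ring does the transition state lie? How close have C2 and O6 come at that place, and how much bond is there between them? Do the bond changes come in one stage or in several? And what do the ring and its energy look like near the product end?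

We need conventions before we can read anything. For the bonds, bond orders are Wiberg bond orders in the IAO basis. For the energies, energies are given in electronic energy at B3LYP-D3(BJ)/def2-SVP in the gas phase, unless something else is named, and a barrier is counted from the minimum at the reactant end of the path.

We begin with the shape of the path as a whole. In the calculation, along the path the bonds change in one stage. Then the place of the top: the transition state lies at 18% of the stretch of the path in which the bonds change. As for what that means for the bonds, judged by how far the bond changes have come, the transition state is early.

So we walk to that place and look at the gap between the methylene carbon and the oxygen, with the reacting atoms forming a ring of three atoms. There, at 18% of the stretch of the path in which the bonds change the electronic energy at B3LYP-D3(BJ)/def2-SVP in the gas phase is 45.7 kcal/mol above the minimum at the reactant end of the path, with C2-O6 at 1.96 Å (bond order 0.59).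

That point is the top, and it gives us the climb. The path's own value is a barrier of 45.7 kcal/mol in electronic energy above the minimum at the reactant end of the path at B3LYP-D3(BJ)/def2-SVP in the gas phase. On the same geometries, the second level yields a barrier of 43.6 kcal/mol in electronic energy above the minimum at the reactant end of the path at ωB97M-V/def2-TZVP//B3LYP-D3(BJ)/def2-SVP in the gas phase.

How much further along does the new bond reach its midpoint? By the computed bond orders, C2-O6 is half changed at 28% of the stretch of the path in which the bonds change.

What is left to follow is the closing of the ring on the far side of the top. The thing to watch is still the distance between C2 and O6, now with an eye on what the energy is when the ring stands close to its final form. Near the product end, at 92% of the stretch of the path in which the bonds change the electronic energy at B3LYP-D3(BJ)/def2-SVP in the gas phase is 14.1 kcal/mol above the minimum at the reactant end of the path, with C2-O6 at 1.52 Å (bond order 0.91).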